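On seeing the structures, the forecaster thought of a cyclic group transfer in which the saturated molecule would hand over two hydrogens. For my own bookkeeping: partner A is `C[CH2:2][CH3:1]`, which bears C1, C2, H2 and H1, and partner B is `C#[C:7][C:8](N)=O`, which bears C7 and C8. The labelled reaction is `C#[C:7][C:8](N)=O.C[CH2:2][CH3:1]>>C[CH:2]=[CH2:1].C#[CH:7].N[CH:8]=O`. Reading the drawing, C2-H2 breaks and C1-H1 breaks on the alkane side, and C8-C7 breaks in the amide. H2-C7 forms to give `C#C`, and H1-C8 forms to give `NC=O`. What remains of the alkane is `C=CC`. The reacting atoms form a ring of six atoms at the transition state.

The forecaster reasoned that every bond to be cleaved is a strong one, and that no weak bond is on offer. It reasoned that the bonds gained in return would roughly balance the bonds given up. The forecaster argued that polarity matching between the two hydrogens and their acceptor carbons should help somewhat, but it thought that this help could not make up for the strong bonds. A barrier of the kind seen in fragmentations of saturated hydrocarbons was therefore expected. For the geometry, the forecaster pictured the hydrogens roughly midway in transfer, with C1-H1 stretched accordingly. It reasoned that C8-C7 should already be clearly elongated, because its cleavage would have to proceed before the new bonds to hydrogen pay off. With making and breaking pictured as evenly advanced and the energy balance expected to be near even, the forecaster concluded that the transition state should be central.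

Now the calculation, geometry first. In the alkane, the optimised structures have C1-H1 at 1.10 Å at the reactant end of the path and C1-H1 at 1.28 Å at the transition state. The forecast of 1.35 Å for C1-H1 is 0.07 Å longer than the calculated value and counts as a hit. The bond inside the amide partner starts with C8-C7 at 1.47 Å at the reactant end of the path, and the saddle point has C8-C7 at 1.98 Å at the transition state. For this length, the forecast of 1.95 Å for C8-C7 is 0.03 Å shorter than the calculated value and counts as a hit. The other hydrogen is worth noting too: C2-H2 at the transition state, 1.62 Å, is longer than C1-H1, 1.28 Å. On the acceptor side, H2-C7 at the transition state, 1.18 Å, is shorter than H1-C8, 1.45 Å. The saddle point is backed by a single imaginary frequency of 1074i cm-1.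

Next, how high the climb is. A convention to remember: energies are given in electronic energy at M06-2X/def2-TZVP//B3LYP-D3(BJ)/def2-SVP in the gas phase, unless something else is named, and a barrier is counted from the separated molecules. The split into parts is available at the level of the geometry: the 72.7 kcal/mol of electronic energy to distort partner A, the 59.7 kcal/mol of electronic energy to distort partner B and the electronic interaction energy of -48.3 kcal/mol between them add up to the barrier of 84.1 kcal/mol in electronic energy above the separated molecules at B3LYP-D3(BJ)/def2-SVP in the gas phase. The number to keep is a barrier in electronic energy above the separated molecules at M06-2X/def2-TZVP//B3LYP-D3(BJ)/def2-SVP in the gas phase that comes to 94.6 kcal/mol. The blind forecast of 58.0 kcal/mol for the barrier in electronic energy above the separated molecules at M06-2X/def2-TZVP//B3LYP-D3(BJ)/def2-SVP in the gas phase lies 36.6 kcal/mol under the calculated value. For the overall balance, the computed result is a reaction energy of 28.8 kcal/mol in electronic energy between the separate, relaxed molecules of the two sides at M06-2X/def2-TZVP//B3LYP-D3(BJ)/def2-SVP in the gas phase. At this level, the reaction is further uphill than the near-even balance that the forecaster expected.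

Finally, where the saddle point lies along the way. A note on definitions: the charges are IAO charges and the bond orders are of Wiberg's kind, in the IAO basis, at B3LYP-D3(BJ)/def2-SVP. Bond by bond, C2-H2 stands at 77% of its change in bond order at the transition state, and C1-H1 stands at 43% of its change in bond order. By both bond order and distance, H2 is further along in its transfer than the roughly midway position that the forecaster pictured. Over the whole set, the several forming and breaking bonds have made 59% of their change in bond order on average. On the position, the blind forecast that the transition state would be central holds: the transition state is central.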